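What has to be made and broken on the way through `COC(=O)[CH:3]=[N+:8]=[N-:7].CC(=O)[C:2]#[CH:9]>>COC(=O)[C@H:3]1[N:8]=[N:7][CH:9]=[C:2]1C(C)=O`?

The step drawn here, read from left to right, is a 1,3-dipolar cycloaddition of a diazo compound to an alkyne.

Two bonds form, C3-C2 and N7-C9, and the rest of the change lies in bonds whose atoms stay joined. C3-N8 drops to a single bond, and C2-C9, the triple bond of the alkyne, is a double bond on the product side. On the left stands methyl diazoacetate. Its C3 carries one hydrogen and the methyl ester group and is doubly bonded to N8, the nitrogen with the formal positive charge; N7, at the end of the chain, has the formal negative charge. The second molecule is a terminal alkyne: C9 bears one hydrogen, and C2 bears an acetyl group. On the right stands a single neutral molecule, a ring of five atoms, joined in the order C3, N8, N7, C9, C2. The formal charges on N8 and N7 are gone there, and the ring has a double bond between N8 and N7 beside C2-C9. C3 is a stereocentre in the product, drawn with one configuration; its four neighbours are N8, C2, the hydrogen and the ester carbon.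

Only the level of the energy changes: the geometries are those of B3LYP-D3(BJ)/def2-SVP; by reaction energy is meant the difference between the separate, relaxed molecules of the two sides; the comparison is of electronic energies in the gas phase. At B3LYP/def2-SVP this step's reaction energy is -42.6 kcal/mol; at B3LYP-D3(BJ)/def2-SVP it is -49.3 kcal/mol; that is a shift of -6.7 kcal/mol. In this class, with 479 steps counted, shifts run from -9.5 kcal/mol to -5.5 kcal/mol in eight cases of ten, with a median of -7.3 kcal/mol; this step, one of those counted, lies inside that span. With a further step of this class in hand, the class's rule gives its reaction energy at B3LYP-D3(BJ)/def2-SVP as the one at B3LYP/def2-SVP less 7.3 kcal/mol; the margin is 2.2 kcal/mol, as far as that span reaches from the median; the margin tells how well the one level can stand in for the other in this class, not how accurate either is. Worked on this step, -42.6 kcal/mol less 7.3 kcal/mol makes -49.9 kcal/mol; at B3LYP-D3(BJ)/def2-SVP the calculation gives -49.3 kcal/mol, 0.6 kcal/mol away, inside the margin.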